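`O=[C:5]=[CH:8]F.FC(F)(F)[CH:1]=[O:7]`

Bonds to make: C8-C1 and C5-O7. In the same step C8-C5 drops to a single bond and C1-O7 drops to a single bond. The fluoro member runs `O=[C:5]=[CH:8]F.FC(F)(F)[CH:1]=[O:7]>>O=[C:5]1[C@@H:8](F)[C@@H:1](C(F)(F)F)[O:7]1`, and the methyl member runs `C[CH:8]=[C:5]=O.FC(F)(F)[CH:1]=[O:7]>>C[C@H:8]1[C:5](=O)[O:7][C@H:1]1C(F)(F)F`. C8 is joined to C1 and C5 is joined to O7, so C5, C8, C1 and O7 end up in one ring. Each product, `O=C1O[C@H](C(F)(F)F)[C@@H]1F` and `C[C@H]1C(=O)O[C@H]1C(F)(F)F`, has a four-membered ring.

The aldehyde partner `[O:7]=[CH:1]C(F)(F)F`, with its trifluoromethyl group on C1, is common to both reactions. What varies is one group on C8: a fluoro group in `O=[C:5]=[CH:8]F`, a methyl group in `C[CH:8]=[C:5]=O`. C8 carries one hydrogen in both. The varied group sits right on an atom that gains a bond. C8 is one end of the new bond C8-C1. C5, one end of the new bond C5-O7, is the next atom along.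

Open questions for these notes. How high is the barrier with each group? How long is C8-C1, the bond on the varied atom, at each transition state? What about C5-O7, one atom further from the group? Where does the charge sit on the reacting atoms? Where does each reaction end?

What follows is electronic energy at ωB97M-V/def2-TZVP on geometries from B3LYP-D3(BJ)/def2-SVP in the gas phase wherever nothing else is named, with each barrier counted from the separated molecules. On the barrier itself, going from the fluoro member to the methyl member raises the barrier in electronic energy above the separated molecules at ωB97M-V/def2-TZVP//B3LYP-D3(BJ)/def2-SVP in the gas phase by 6.0 kcal/mol, from 11.7 kcal/mol to 17.7 kcal/mol.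

Now the two transition states. The bond orders are of Wiberg's kind, in the IAO basis and the charges are IAO charges, at B3LYP-D3(BJ)/def2-SVP. For their place on the path, the transition state is early in both members.

Start with the bond on the varied atom. C8-C1 at the transition state of the fluoro member, 2.22 Å, is longer than that bond at the transition state of the methyl member, 1.99 Å. Next comes the other forming bond: C5-O7 at the transition state of the fluoro member, 2.10 Å, is shorter than that bond at the transition state of the methyl member, 2.17 Å. Within the methyl member the two new bonds can be ranked: at the transition state of the methyl member, C8-C1 is further along than C5-O7.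

Then the charges, member against member, beginning at the atom that holds the group: the charge on C8 at the transition state of the methyl member, -0.28 e, is more negative than that at the transition state of the fluoro member, -0.03 e. Across the new bond, on the aldehyde carbon, the charge on C1 at the transition state of the fluoro member, 0.18 e, and that at the transition state of the methyl member, 0.18 e, are about the same. At the neighbouring carbon of the varied partner, the charge on C5 at the transition state of the fluoro member, 0.45 e, is more negative than that at the transition state of the methyl member, 0.52 e. At the aldehyde oxygen, the charge on O7 at the transition state of the fluoro member, -0.42 e, is more positive than that at the transition state of the methyl member, -0.53 e.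

Now the end of the step, with the ring closed: the reaction energy in electronic energy between the separate, relaxed molecules of the two sides at ωB97M-V/def2-TZVP//B3LYP-D3(BJ)/def2-SVP in the gas phase for the methyl member, -40.0 kcal/mol, is higher than that for the fluoro member, -48.0 kcal/mol. The barriers also come in a second version: the barrier in electronic energy above the separated molecules at B3LYP-D3(BJ)/def2-SVP in the gas phase for the methyl member, 15.4 kcal/mol, is higher than that for the fluoro member, 8.1 kcal/mol.

Does the barrier go along with the C8-C1 distance at the transition state in this pair?

In this pair the lower barrier in electronic energy above the separated molecules at ωB97M-V/def2-TZVP//B3LYP-D3(BJ)/def2-SVP in the gas phase goes with the longer C8-C1 distance at the transition state.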